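We begin with the ring of atoms in which the bonds change, and we put the whole step on the board: `C[C:2](=[CH2:4])[C:9](F)=[CH2:5].Clc1ccccc1[CH:1]=[O:8]>>C[C:2]1=[C:9](F)[CH2:5][O:8][C@H:1](c2ccccc2Cl)[CH2:4]1`. At the saddle point the reacting atoms form a ring of six atoms, and going round it we meet C4, C2, C9, C5, O8 and C1; the transition state is exo. As drawn, from left to right, this step is a hetero-Diels-Alder reaction of a diene with a heterodienophile.

Let us read the drawing atom by atom. C4 and C5 are the two methylene ends of the left-hand molecule; C2 carries the methyl group and C9 carries the fluorine. In the right-hand molecule, C1 is the aldehyde carbon, bonded to the chlorophenyl group, and O8 is its oxygen. Two bonds form: the new bond C4-C1 closes one side of the ring, and the new bond C5-O8 closes the other. In the drawn product, C2-C9 rises to a double bond, C4-C2 and C9-C5 each drop to a single bond, and C1-O8 drops to a single bond.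

How high does this saddle point lie above the two separated molecules? How much does that number differ from one level of theory to another? We leave both questions open until the calculation speaks.

The saddle point and the minima on both sides were optimised at B3LYP-D3(BJ)/def2-SVP, the geometry's own level. Two other levels, PBE0-D3(BJ)/def2-TZVP and ωB97X-D/6-311+G(d,p), are single points on those structures. One convention comes ahead of any energy: unless the sentence names something else, read every energy as electronic energy at B3LYP-D3(BJ)/def2-SVP in the gas phase and every barrier as measured from the separated molecules.

We take the shifts first, in the order of the names on the board. Going from B3LYP-D3(BJ)/def2-SVP to PBE0-D3(BJ)/def2-TZVP//B3LYP-D3(BJ)/def2-SVP, in electronic energy in the gas phase, moves the barrier, counted from the separated molecules, by 0.5 kcal/mol: the two values count as about the same. Then going from B3LYP-D3(BJ)/def2-SVP to ωB97X-D/6-311+G(d,p)//B3LYP-D3(BJ)/def2-SVP, in electronic energy in the gas phase, raises the barrier, counted from the separated molecules, by 5.5 kcal/mol.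

Now the barriers themselves, in that order of levels. Keeping the structures of the saddle point and of the minima on both sides as B3LYP-D3(BJ)/def2-SVP gave them, the barrier in electronic energy above the separated molecules in the gas phase is 21.2 kcal/mol at B3LYP-D3(BJ)/def2-SVP, 21.7 kcal/mol at PBE0-D3(BJ)/def2-TZVP and 26.7 kcal/mol at ωB97X-D/6-311+G(d,p).

The other end of the step is the product `CC1=C(F)CO[C@H](c2ccccc2Cl)C1`. What does the reaction energy come to at these three levels? The calculation gives a reaction energy of -24.7 kcal/mol in electronic energy between the separate, relaxed molecules of the two sides at B3LYP-D3(BJ)/def2-SVP in the gas phase. Next on the board stands a reaction energy of -28.4 kcal/mol in electronic energy between the separate, relaxed molecules of the two sides at PBE0-D3(BJ)/def2-TZVP//B3LYP-D3(BJ)/def2-SVP in the gas phase. The third entry is a reaction energy of -25.4 kcal/mol in electronic energy between the separate, relaxed molecules of the two sides at ωB97X-D/6-311+G(d,p)//B3LYP-D3(BJ)/def2-SVP in the gas phase.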